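`C[C@H:3]1[CH:1]=[C:8](CC#N)[CH2:6][S:2]1(=O)=O`

A methyl group and a hydrogen sit on C3 in `C[C@H:3]1[CH:1]=[C:8](CC#N)[CH2:6][S:2]1(=O)=O>>C/[CH:3]=[CH:1]/[C:8](CC#N)=[CH2:6].O=[S:2]=O`, and a methylene group ending in the cyano group sits on C8. The step drawn here, read from left to right, is a cheletropic loss of sulfur dioxide from a 3-sulfolene to a diene. The reactant is a five-membered ring made up of S2, C3, C1, C8 and C6. S2 is the sulfone sulfur: it bears two oxygens, each drawn with a double bond, and it is joined to the ring carbons C3 and C6. On one side of S2 stands C3, the one stereocentre of the reactant. On the other side stands C6, an unsubstituted methylene carbon. Between these two carbons lies the ring's alkene: C1 carries a hydrogen and is drawn double-bonded to C8, which carries the cyano-bearing substituent. The cyano group and the methylene group that links it to C8 have no bond among those that change. In this step, two bonds break, C3-S2 and C6-S2, and S2 leaves with both of its oxygens as sulfur dioxide, `O=S=O`. C3-C1 rises to a double bond, C8-C6 rises to a double bond, and C1-C8 drops to a single bond. What is new in the open-chain diene `C/[CH:3]=[CH:1]/[C:8](CC#N)=[CH2:6]` is this pair of double bonds: C3, no longer a stereocentre, bears its methyl group and hydrogen on an alkene drawn as the E isomer, and C6 is now a terminal methylene end. Gas phase, electronic energies, barriers from the reactant at its lowest located minimum; the geometries come from B3LYP-D3(BJ)/def2-SVP. At B3LYP-D3(BJ)/def2-SVP this step's barrier is 19.3 kcal/mol, at ωB97M-V/def2-TZVP 32.7 kcal/mol: a move by +13.4 kcal/mol. For that change the class's median is +14.2 kcal/mol over 477 steps computed alike; eight of ten lie between +13.2 kcal/mol and +15.4 kcal/mol; this step lies inside that span. A next step of this class computed alike: its barrier at B3LYP-D3(BJ)/def2-SVP plus the class's median, give or take 1.2 kcal/mol, is what to expect at ωB97M-V/def2-TZVP: it held in eight of ten or more of these steps. Held against this step: the sum, 33.5 kcal/mol, lies 0.8 kcal/mol from the barrier at ωB97M-V/def2-TZVP, 32.7 kcal/mol: inside the allowance.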